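In the diazo compound `CC(=O)[C:2](C)=[N+:9]=[N-:5]` the carbon C2 carries a methyl group and an acetyl group and is joined to N9, which in turn is joined to the terminal nitrogen N5. In the alkyne `C[C:3]#[C:6]Br` the carbon C6 bears the bromine and C3 bears a methyl group. The new bonds C2-C6 and N5-C3 close a ring of five atoms, C2, N9, N5, C3 and C6, in the product `CC(=O)[C@:2]1(C)[N:9]=[N:5][C:3](C)=[C:6]1Br`. As drawn, C6-C3 drops to a double bond, C2-N9 drops to a single bond, and C2 ends with four different neighbours.

How high is the climb to this ring closure? The forecaster reasoned that the acetyl group on C2 draws electron density out of the diazo unit, and it reasoned that this would leave C2 less nucleophilic and make the barrier higher than for a simple diazoalkane. The conjugation with the carbonyl group was expected to be partly given up as C2 pyramidalises, at a cost in energy. The bromine on C6 was expected to polarise the triple bond and to make the addition somewhat easier. For the reaction energy, the forecaster argued that two strong single bonds would replace one pi bond of the alkyne and an energy-rich diazo unit. The forecaster thought that a ring that is not aromatic and the lost conjugation of the acetyl group would take back part of that release.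

A convention comes before any value: unless something else is named, an energy here is an electronic energy at ωB97M-V/def2-TZVP on geometries from B3LYP-D3(BJ)/def2-SVP in the gas phase, and a barrier is counted from the separated molecules. For the saddle point, with its ring of five reacting atoms and with the acetyl carbonyl group s-trans to the reacting C2-N9 double bond, the calculation finds a barrier in electronic energy above the separated molecules at ωB97M-V/def2-TZVP//B3LYP-D3(BJ)/def2-SVP in the gas phase that comes to 17.0 kcal/mol. On the height of this step, the blind forecast of 22.0 kcal/mol for the barrier in electronic energy above the separated molecules at ωB97M-V/def2-TZVP//B3LYP-D3(BJ)/def2-SVP in the gas phase lies 5.0 kcal/mol over the calculated value. The blind forecast of -35.0 kcal/mol for the reaction energy in electronic energy between the separate, relaxed molecules of the two sides at ωB97M-V/def2-TZVP//B3LYP-D3(BJ)/def2-SVP in the gas phase lies 19.8 kcal/mol over the calculated value.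

The same saddle point can be quoted in other kinds of energy. With the vibrational ground state included, going from electronic energy to electronic energy with zero-point energy at B3LYP-D3(BJ)/def2-SVP in the gas phase moves the barrier, counted from the separated molecules, by 0.7 kcal/mol, which counts as about the same. One kind further, going from electronic energy to enthalpy at B3LYP-D3(BJ)/def2-SVP in the gas phase moves the barrier, counted from the separated molecules, by 0.3 kcal/mol, which counts as about the same. The free energy is a different matter: going from electronic energy to free energy (harmonic, 1 atm) at B3LYP-D3(BJ)/def2-SVP in the gas phase raises the barrier, counted from the separated molecules, by 12.9 kcal/mol. With the other treatment of the soft vibrations, going from electronic energy to free energy (low modes after Grimme, 1 atm) at B3LYP-D3(BJ)/def2-SVP in the gas phase raises the barrier, counted from the separated molecules, by 13.3 kcal/mol. The standard state of a free energy for dissolved species refers every species to unit molar concentration and not to the pressure of an ideal gas at one atmosphere. In that standard state the computed result is a barrier in free energy (harmonic, 1 M) above the separated molecules at ωB97M-V/def2-TZVP//B3LYP-D3(BJ)/def2-SVP in the gas phase that comes to 27.9 kcal/mol.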